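Bonds to make and break, read off `CC[C:1]1=[CH:7][CH2:9][N:2]=[N:6][C@@H:4]1C>>CC/[C:1]([CH:7]=[CH2:9])=[CH:4]\C.[N:2]#[N:6]`: C9-N2 and C4-N6 break.

The step drawn here, read from left to right, is a retro-Diels-Alder loss of dinitrogen from a 3,6-dihydropyridazine to a diene.

Start with the left side. The reactant is a six-membered ring, and going round it the atoms run C1, C7, C9, N2, N6, C4, with C4 bonded back to C1. It holds two double bonds, C1-C7 between carbons and N2-N6 between the two nitrogens. Nothing in it carries a formal charge.

Now what hangs on each ring atom. C9 is a methylene carbon: two hydrogens, and its neighbours in the ring are C7 and N2. C4 is the stereocentre of the ring: it carries one hydrogen and a methyl group, and its ring neighbours are C1 and N6. So the two bonds that break leave from two different kinds of carbon, a bare methylene at C9 and a methyl-bearing carbon at C4. C1, the ring neighbour of C4, carries the ethyl group. C7, the ring neighbour of C9, carries one hydrogen. N2 and N6 carry nothing.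

Breaking C9-N2 and C4-N6 cuts the ring in two places. One fragment is the pair N2 and N6, which leaves as dinitrogen. The other is the open chain C9, C7, C1, C4.

No bond forms between atoms that were apart in the reactant. All the making is a change of bond order along the atoms already joined. C9-C7 rises to a double bond. C1-C4 rises to a double bond. N6-N2 goes from the drawn double bond to the triple bond of dinitrogen. C7-C1 drops to a single bond.

Every group stays where it was. In the product the chain ends in a methylene at C9, the ethyl group is still on C1, and the methyl group and the hydrogen are still on C4. C4 is no longer a stereocentre, and the new double bond C1-C4 is drawn with a fixed geometry: the methyl group on C4 stands on the same side of it as the ethyl group on C1.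

A bond's progress is the share made of its change in Wiberg bond order from end to end of the path; the energies, electronic, in the gas phase, at B3LYP-D3(BJ)/def2-SVP, count from the minimum at the reactant end of the path.

The step has a barrier of 8.5 kcal/mol and a reaction energy of -31.7 kcal/mol.

The saddle point has C9-N2 at 1.81 Å (bond order 0.61) and C4-N6 at 1.85 Å (bond order 0.57).

The 274 steps of its class, computed alike, have a median of 38% for how far the two breaking bonds have come at the saddle point, and eight of ten lie between 35% and 41%; here it is 38% on the mean: this step lies inside that span.

Halved at the median of their reaction energies, -31.5 kcal/mol, these steps show a median of 38% at the saddle points of the more downhill half and of 39% in the other half: within a point of each other: in this class the two halves do not part; this step is of the more downhill half.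

Its class beside two others computed alike, in the order of their median reaction energies; each gives that median and the median of how far the bonds have come at the saddle points: this step's own class, 274 steps: -31.5 kcal/mol, 38%; 66 steps of the kind a transfer of two hydrogens from formic acid to a carbonyl group, drawn as one step: -17.7 kcal/mol, 42%; 508 steps of the kind a [1,5]-sigmatropic hydrogen shift: -3.4 kcal/mol, 49%.

On a next step of this step's class allow for 3 points to either side of the class's median: eight of ten or more of its steps lie within that.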